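Two bonds have to be made in `C[CH:4]=[N+:2]=[N-:7].C/[CH:1]=[CH:8]/[N+](=O)[O-]>>C[C@H:4]1[N:2]=[N:7][C@@H:8]([N+](=O)[O-])[C@@H:1]1C`: C4-C1 and N7-C8. The drawing shows no bond that breaks. C4-N2 drops to a single bond, and C1-C8 drops to a single bond. C4 is the carbon of the diazo group and bears a methyl group; C1 also bears a methyl group, and its neighbour C8 bears the nitro group. As drawn, from left to right, this step is a 1,3-dipolar cycloaddition of a diazo compound to an alkene. At the saddle point the reacting atoms C4, N2, N7, C8 and C1 form a ring of five atoms. That saddle point and the minima on both sides were optimised at B3LYP-D3(BJ)/def2-SVP, and every other level in this discussion is a single point on those geometries.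

How high does the saddle point stand above the two separated molecules, and what does the reaction energy come to? How far do those two numbers differ from one level to another? Energies are given in electronic energy at B3LYP-D3(BJ)/def2-SVP in the gas phase and a barrier is counted from the separated molecules, unless something else is named. The calculation finds a barrier that comes to 3.4 kcal/mol in electronic energy above the separated molecules at B3LYP-D3(BJ)/def2-SVP in the gas phase. The step as drawn comes with a reaction energy of -31.9 kcal/mol in electronic energy between the separate, relaxed molecules of the two sides at B3LYP-D3(BJ)/def2-SVP in the gas phase.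

What happens to these numbers when the basis set stays and the functional is exchanged? The first single point returns a barrier that comes to 2.6 kcal/mol in electronic energy above the separated molecules at PBE0-D3(BJ)/def2-SVP//B3LYP-D3(BJ)/def2-SVP in the gas phase. Alongside that barrier stands a reaction energy of -39.6 kcal/mol in electronic energy between the separate, relaxed molecules of the two sides at PBE0-D3(BJ)/def2-SVP//B3LYP-D3(BJ)/def2-SVP in the gas phase. Going from B3LYP-D3(BJ)/def2-SVP to PBE0-D3(BJ)/def2-SVP//B3LYP-D3(BJ)/def2-SVP, in electronic energy in the gas phase, moves the barrier, counted from the separated molecules, by 0.8 kcal/mol: the two values count as about the same.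

The basis set stays again for the next functional. This single point yields a barrier that comes to 6.2 kcal/mol in electronic energy above the separated molecules at ωB97X-D/def2-SVP//B3LYP-D3(BJ)/def2-SVP in the gas phase. For the step as drawn it yields a reaction energy of -38.9 kcal/mol in electronic energy between the separate, relaxed molecules of the two sides at ωB97X-D/def2-SVP//B3LYP-D3(BJ)/def2-SVP in the gas phase. Going from B3LYP-D3(BJ)/def2-SVP to ωB97X-D/def2-SVP//B3LYP-D3(BJ)/def2-SVP, in electronic energy in the gas phase, raises the barrier, counted from the separated molecules, by 2.8 kcal/mol.

Now one functional stays and the basis set is exchanged. The saddle point then comes out with a barrier that comes to 4.5 kcal/mol in electronic energy above the separated molecules at PBE0-D3(BJ)/def2-TZVP//B3LYP-D3(BJ)/def2-SVP in the gas phase. The two sides of the step are linked by a reaction energy of -37.1 kcal/mol in electronic energy between the separate, relaxed molecules of the two sides at PBE0-D3(BJ)/def2-TZVP//B3LYP-D3(BJ)/def2-SVP in the gas phase. Going from B3LYP-D3(BJ)/def2-SVP to PBE0-D3(BJ)/def2-TZVP//B3LYP-D3(BJ)/def2-SVP, in electronic energy in the gas phase, raises the barrier, counted from the separated molecules, by 1.1 kcal/mol.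

One single point remains, and both its functional and its basis set differ from those of the optimisation. On the same geometries the calculation arrives at a barrier that comes to 4.6 kcal/mol in electronic energy above the separated molecules at M06-2X/6-311+G(d,p)//B3LYP-D3(BJ)/def2-SVP in the gas phase. The step as drawn carries a reaction energy of -37.6 kcal/mol in electronic energy between the separate, relaxed molecules of the two sides at M06-2X/6-311+G(d,p)//B3LYP-D3(BJ)/def2-SVP in the gas phase. Going from B3LYP-D3(BJ)/def2-SVP to M06-2X/6-311+G(d,p)//B3LYP-D3(BJ)/def2-SVP, in electronic energy in the gas phase, raises the barrier, counted from the separated molecules, by 1.2 kcal/mol.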